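`Cl[C:2]#[N+:9][O-:1].CC(C)(C)[C:3]#[CH:4]>>CC(C)(C)[c:3]1[o:1][n:9][c:2](Cl)[cH:4]1`

`[CH:2]#[N+:9][O-:1].CC(C)(C)[C:3]#[CH:4]>>CC(C)(C)[c:3]1[o:1][n:9][cH:2][cH:4]1`

Each of the two reactions drawn here, read from left to right, is a 1,3-dipolar cycloaddition of a nitrile oxide to an alkyne.

One change separates the two drawings: the chloro member has a chlorine atom on C2 of the nitrile oxide, and the hydrogen member has a hydrogen atom there. Everything else is identical. C2 is itself a reacting atom, so the changed group sits directly on a carbon that picks up a new bond.

Now the molecules. In each nitrile oxide, C2 is triple-bonded to N9, and N9 is singly bonded to O1; N9 carries the formal positive charge and O1 the formal negative one. The partner is the same alkyne in both reactions: a terminal one, with C3 triple-bonded to C4, a tert-butyl group on C3 and a hydrogen on C4.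

Two bonds form in each reaction: C2-C4 and O1-C3. None of the drawn bonds breaks. C2-N9 and C4-C3, triple in the reactants, become ring bonds in the product.

Each product is an isoxazole, a five-membered ring running O1, N9, C2, C4, C3 and back to O1. The tert-butyl group stays on C3, next to O1, and C4 keeps its hydrogen.

A barrier means, for both members, the height above the separated molecules; two barriers that lie 1.0 kcal/mol or less apart count as too close to call; electronic energy and the level B3LYP-D3(BJ)/def2-SVP apply to every barrier here; each structure is the one optimised in the gas phase, with the solvent model added by a single-point calculation.

In the gas phase, the chloro member has a barrier of 4.5 kcal/mol and the hydrogen member one of 10.1 kcal/mol; the chloro member's is the lower by 5.6 kcal/mol.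

The chloro member's barrier stands at 7.0 kcal/mol and the hydrogen member's at 12.3 kcal/mol in a conductor-like polarizable continuum model of acetonitrile: the chloro member has the lower barrier, by 5.3 kcal/mol.

With the change of medium the chloro member's barrier moves by +2.5 kcal/mol and the hydrogen member's by +2.2 kcal/mol; taken as the hydrogen member's barrier less the chloro member's, the gap is +5.6 kcal/mol in the gas phase and +5.3 kcal/mol in the conductor-like model of acetonitrile, a move of 0.3 kcal/mol.

Over 244 counted pairs, made of 171 reactions of this class, a single barrier moves by a median of 2.0 kcal/mol, the gap of a pair by a median of 0.4 kcal/mol, signs left aside; eight of ten gaps stay within 0.9 kcal/mol; of the 130 pairs whose gap is called in the gas phase, the order in the conductor-like model of acetonitrile is the same in 107, the reverse in none and too close to call in 23; this pair is one of those counted.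

Turning to a further pair of the class, carry the gap over from the gas phase to the conductor-like model of acetonitrile unchanged and allow 0.9 kcal/mol, which covers eight cases of ten; against a gap's 0.4 kcal/mol, a barrier's own median move is 2.0 kcal/mol: twice as much or more; what is counted is what the change of medium does to a pair's gap, not the error of the continuum model.

The gap of this pair moves by 0.3 kcal/mol, which lies within the 0.9 kcal/mol that covers eight cases of ten; and the order stands: the lower barrier is the chloro member's in the gas phase and in the conductor-like model of acetonitrile.

How often such an estimate holds was counted on some computed cases of the class; for further cases it may hold less often.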